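Let us start from what is drawn on the board. The dipole `COC(=O)[N-:2][N+:7](C)=[CH2:1]` is the same in both reactions: C1 is a methylene end, N7 carries a methyl group and the formal plus charge, and N2 carries a methoxycarbonyl group and the formal minus charge. The alkene partner is `[CH2:8]=[CH:9]C` in the methyl member and `[CH2:8]=[CH:9][Se]C` in the methylseleno member. Each alkene has a terminal methylene carbon, C8, and a substituted carbon, C9. The one thing we change is the group on C9. C1-C9 forms at that carbon, and N2-C8 forms at the other end of the alkene. The change sits directly on an atom that gains a bond. Both members have an endo transition state.

What should selenium do at that position? The forecaster reasoned that its lone pair would conjugate with the double bond and push the occupied pi level of the alkene up toward the empty orbital of the dipole. It reasoned that selenium would also pull the empty level of the alkene down, and that this should help the contact between N2 and C8. The forecaster thought that so large and polarizable an atom would spread out the charge separation as the bonds form. The forecaster argued that two things should count against the group: its size, and its carbon bonding to the electrophilic C1. The forecaster concluded that the electronic gains should outweigh these penalties. The methylseleno member should have the lower barrier, and the margin should stay small.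

Barriers are counted from the separated molecules; unless something else is named they are given in electronic energy, in the gas phase, at ωB97M-V/def2-TZVP//B3LYP-D3(BJ)/def2-SVP. On the direction of the change, the blind forecast that the methylseleno member would have the lower barrier holds: the barrier in electronic energy above the separated molecules at ωB97M-V/def2-TZVP//B3LYP-D3(BJ)/def2-SVP in the gas phase for the methylseleno member, 5.5 kcal/mol, is lower than that for the methyl member, 8.6 kcal/mol. The blind forecast of 2.0 kcal/mol for the gap by which the methylseleno member would lie below the other, both barriers taken in electronic energy above the separated molecules at ωB97M-V/def2-TZVP//B3LYP-D3(BJ)/def2-SVP in the gas phase, came out 1.1 kcal/mol too small, which counts as a hit. Read from one member to the other, the barrier in electronic energy above the separated molecules at ωB97M-V/def2-TZVP//B3LYP-D3(BJ)/def2-SVP in the gas phase of the methylseleno member lies 3.1 kcal/mol below that of the methyl member. The same structures carry a second set of energies. The barrier in electronic energy above the separated molecules at B3LYP-D3(BJ)/def2-SVP in the gas phase for the methyl member, 3.0 kcal/mol, is higher than that for the methylseleno member, 0.5 kcal/mol.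

Now we go to the transition states themselves. The charges are IAO charges and the bond orders are of Wiberg's kind, in the IAO basis, at B3LYP-D3(BJ)/def2-SVP. Our group stands on C9. The bond to ask about now is C1-C9, the new bond at that very atom. C1-C9 at the transition state of the methylseleno member, 2.33 Å, is longer than that bond at the transition state of the methyl member, 2.26 Å. Then we go to the far end of the alkene, where N2-C8 forms. N2-C8 at the transition state of the methyl member, 2.26 Å, is longer than that bond at the transition state of the methylseleno member, 2.18 Å. How evenly do the two bonds come along in the methylseleno member? N2-C8 and C1-C9 are about equally far along at the transition state of the methylseleno member. Where on the path do these saddle points sit? The transition state is early in both members.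

We look next at the charge on the carbon that bears the group. The charge on C9 at the transition state of the methyl member, -0.17 e, is more positive than that at the transition state of the methylseleno member, -0.33 e. The two members are about the same in the charge on C1, the charge on N2 and the charge on C8, all at the transition state. And where does the step end? The reaction energy in electronic energy between the separate, relaxed molecules of the two sides at ωB97M-V/def2-TZVP//B3LYP-D3(BJ)/def2-SVP in the gas phase for the methyl member, -51.6 kcal/mol, and that for the methylseleno member, -50.7 kcal/mol, are about the same.

Does the barrier go along with the C1-C9 distance at the transition state?

In this pair the lower barrier in electronic energy above the separated molecules at ωB97M-V/def2-TZVP//B3LYP-D3(BJ)/def2-SVP in the gas phase goes with the longer C1-C9 distance at the transition state.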